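`C1(CC1)c1cc(C(F)(F)F)c2nc(C(=O)N3CC([N:3](CC3)[C@@H:7]3[CH2:1][CH2:6][C@@H:5]([OH:4])[CH2:2][CH2:8]3)=O)c(n2c1)Cl`

Every bond survives this step: the lactam ring, the acyl link and the fused heteroaromatic core with its chlorine, trifluoromethyl and cyclopropyl groups all stay as they are, and the configurations at C7 and C5 stay as drawn. Start and end share one drawing: `C1(CC1)c1cc(C(F)(F)F)c2nc(C(=O)N3CC([N:3](CC3)[C@@H:7]3[CH2:1][CH2:6][C@@H:5]([OH:4])[CH2:2][CH2:8]3)=O)c(n2c1)Cl` The moving part is the carbocycle C7-C8-C2-C5-C6-C1, which carries the lactam nitrogen and the hydroxyl group. The motion is a cyclohexane ring moving out of its chair. Atoms C7 and C5 sit opposite each other in that ring, with N3 on C7 and O4 on C5. Both energies and geometries rest on OrbMol v2, which is a neural network potential. The chair is the one in which N3 on C7 is equatorial and O4 on C5 is equatorial. A chair stands at the start and a twist-boat at the end.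

The forecaster saw both ring substituents, at C7 and C5, starting equatorial in the most comfortable chair, and reasoned that with no axial strain to release, the cost would stay near that of the bare ring. Leaving the chair meant passing through a half-chair-like region, where ring atoms came toward one plane and several ring bonds were forced toward eclipsing, and that torsional strain was taken to dominate the barrier. The forecaster pictured the lactam nitrogen N3 turning to keep its carbonyl and ring methylene away from neighbouring ring hydrogens, a small penalty near the top, while the hydroxyl O4 added almost nothing. In the twist-boat, the forecaster reasoned, the pair could sit roughly pseudo-equatorial on the twist axis with neither group pushed into a flagpole clash, which left the end near the gap of the parent ring. The hydroxyl looked too far from the lactam carbonyl for any useful internal contact across the ring, and the acyl and fused heteroaromatic portion was treated as a spectator. A touch of dispersion contact might have shaved the end a little, the forecaster decided, but crowding at N3 was taken to offset it.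

The potential was fitted to ωB97M-V with def2-TZVPD. Now for the energy profile, step by step. Gas-phase electronic energy is meant, measured from the first minimum. The calculation gives a climb of 11.8 kcal/mol to the saddle point. The path was traced from one initial conformer. For the barrier the guess was 10.9 kcal/mol, 0.9 kcal/mol too low. The profile also carries a return barrier of 5.4 kcal/mol. The end lies 6.4 kcal/mol above the start. On the end minus the start the forecaster said 6.0 kcal/mol, which is 0.4 kcal/mol too low. To finish the profile, here is one geometric reading of the moving ring. At the saddle point the total pucker of the ring comes to 0.59 Å; it is 0.58 Å in the chair and 0.77 Å in the twist-boat. Other ways out of this chair, and the other chair, were not computed.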